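`C[C:3]([CH3:7])=[CH:9][C-:2](C)[N+:4]#[C:10]C(F)F`

H7-C10 has to be made and H7-C7 has to be broken in `C[C:3]([CH3:7])=[CH:9][C-:2](C)[N+:4]#[C:10]C(F)F>>C[C:3](=[CH2:7])/[CH:9]=[C:2](C)\[N:4]=[CH:10]\C(F)F`. As drawn, from left to right, this step is a [1,6] shift of hydrogen from a methyl group, cis to the dipole on the far carbon of the vinyl group, to the nitrile carbon of a C-vinyl nitrile ylide, giving a 2-azatriene. The reactant is an open-chain ylide with a formal negative charge on C2 and a formal positive charge on N4. C2 bears a methyl group and is bonded to N4 and to C9. C9 carries one hydrogen and is double-bonded to C3. C3 bears two methyl groups, and one of them is C7, which holds H7 as one of its three hydrogens. N4 is triply bonded to C10, and C10 bears a difluoromethyl group and no hydrogen. H7 passes from C7 to C10, at the far end of the chain. C7-C3 rises to a double bond, C9-C2 rises to a double bond, and C3-C9 drops to a single bond. The product is neutral: C7 is now a terminal methylene carbon, C2 is an alkene carbon bonded to N4, and C10 bears the former H7 and is double-bonded to N4. B3LYP-D3(BJ)/def2-SVP, gas phase, for energies, geometries and harmonic frequencies alike; in this class one molecule passes through the saddle point, and both barriers count from the reactant at its lowest located minimum. The zero-point energy is the vibrational energy left at absolute zero; the saddle point's share less the starting point's is added to the electronic barrier. The correction of -2.7 kcal/mol carries this step's electronic barrier, 12.3 kcal/mol, to the barrier with zero-point energy, 9.6 kcal/mol. Over 166 counted steps of the class: a median correction of -2.2 kcal/mol, -2.5 kcal/mol to -2.0 kcal/mol for four in five; this step's correction lies under that range. The electronic barrier of a further step, lowered by 2.2 kcal/mol, estimates the barrier with zero-point energy; the margin, 0.3 kcal/mol, was enough for at least four in five counted steps. 12.3 kcal/mol less 2.2 kcal/mol leaves 10.1 kcal/mol; computed: 9.6 kcal/mol; the gap, 0.5 kcal/mol, lies outside the margin.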